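Student: In `[CH2:5]=[CH2:7].C=[C:8]=[CH:2][CH2:6]C>>C=[C:8](/[CH:2]=[CH:6]\C)[CH2:7][CH3:5]`, which bonds change, and how far has each come at the saddle point?

Tutor: Look at the drawn structures before anything else. One reactant is `[CH2:5]=[CH2:7]`, two methylene carbons joined by a double bond, with nothing else attached. The other is `C=[C:8]=[CH:2][CH2:6]C`. Here C8 is the middle carbon of two cumulated double bonds, C2 is its neighbour, and C6 comes next, bearing a methyl group and H6. The product is the single molecule `C=[C:8](/[CH:2]=[CH:6]\C)[CH2:7][CH3:5]`. Setting the two sides next to each other, C7-C8 forms and C5-H6 forms, while C6-H6 breaks. C2-C6 rises to a double bond. C8-C2 drops to a single bond, and C7-C5 drops to a single bond as well. The reacting atoms C5, C7, C8, C2, C6 and H6 make a ring of six at the transition state.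

What would one expect without a computer? The forecaster reasoned that a partner without any activating group should give a high barrier. It thought the energy-rich cumulated system, the conjugation of the product and the methyl group on C6 would bring that barrier down somewhat. It expected the bending at C8 to work against this. The forecaster judged that a strongly energy-releasing step should leave H6 closer to C6 than to C5 at the saddle point. The forecaster inferred from those two distances that the breaking bond to H6 would be further along than the forming one.

Bond orders (Wiberg, IAO basis) and IAO charges are ours, at B3LYP-D3(BJ)/def2-SVP on the geometries of the RGD1 data set. The saddle point and the energies are that set's own: electronic energies at B3LYP-D3/TZVP in the gas phase, each side as the set optimised it, each molecule on its own. The set assigned the saddle point to this reaction with a trained classifier, and it reports no path followed from it at a DFT level.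

The optimised saddle point shows lengths of 1.50 Å for C5-H6 and 2.10 Å for C7-C8 and 1.28 Å for C6-H6 at the transition state. On the forming bond to hydrogen: the forecast of 1.50 Å for C5-H6 came out exactly right, which counts as a hit. The forecast of 1.28 Å for C6-H6 came out exactly right, which counts as a hit. To ask how far each bond has changed, turn to the bond orders, where the calculation finds C6-H6 with a bond order of 0.55 and C5-H6 with a bond order of 0.36. As shares of the change, C6-H6 has made 42% of its change in bond order, and C5-H6 has made 38% of its change in bond order. For the pair of bonds to H6, the blind forecast that C6-H6 would be further along than C5-H6 at the transition state does not hold: C6-H6 and C5-H6 are about equally far along at the transition state. The carbon-carbon bond is described by C7-C8 with a bond order of 0.45 at the transition state, and C7-C8 has made 44% of its change in bond order. As for where the saddle point stands between the two sides, the transition state is central.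

Now the energies. The climb comes out as a barrier above the separate reactants that comes to 30.6 kcal/mol. Regarding its height, the blind forecast of 29.0 kcal/mol for the barrier came out 1.6 kcal/mol too low, which counts as a hit. Comparing the two sides gives a -34.8 kcal/mol reaction energy. For the way back, the calculation has a reverse barrier above the product that comes to 65.4 kcal/mol.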